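`CC[N:4]=[N+:3]=[N-:2].CC(=O)N[C:8](C)=[CH2:6]`

Start with what is drawn. The azide carries an ethyl group on N4, and N2 is its bare end. In the alkene, C8 bears a methyl group and an amide nitrogen with an acetyl group on it, while C6 is a plain methylene end. The reaction as drawn is `CC[N:4]=[N+:3]=[N-:2].CC(=O)N[C:8](C)=[CH2:6]>>CC[N:4]1[N:3]=[N:2][C@:8](C)(NC(C)=O)[CH2:6]1`.

As drawn, from left to right, this step is a 1,3-dipolar cycloaddition of an azide to an alkene.

Two new bonds form, N4-C6 and N2-C8. N4-N3 drops to a single bond, and so does C6-C8. The product is a five-membered ring of N4, N3, N2, C8 and C6.

The forecaster reasoned that the amide nitrogen on C8 would push electron density onto C6. It thought the azide would have to bend and the alkene would have to pyramidalize on the way up. The forecaster expected the amide nitrogen to ease that climb by stabilising positive character at C8. It expected a clear release of energy, since two sigma bonds would replace two pi bonds. The forecaster assumed that the lost conjugation of the enamide and the neighbouring ring nitrogens would temper that gain.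

For the numbers, energies are given in electronic energy at ωB97M-V/def2-TZVP//B3LYP-D3(BJ)/def2-SVP in the gas phase and a barrier is counted from the complex of the two partners, unless something else is named. The calculation arrives at a barrier that comes to 27.4 kcal/mol above the complex of the two partners, in electronic energy at ωB97M-V/def2-TZVP//B3LYP-D3(BJ)/def2-SVP in the gas phase. The blind forecast of 21.0 kcal/mol for the barrier in electronic energy above the complex of the two partners at ωB97M-V/def2-TZVP//B3LYP-D3(BJ)/def2-SVP in the gas phase turned out 6.4 kcal/mol too low.

Zero-point energy is the first correction, and with it the step stands at a barrier that comes to 27.6 kcal/mol above the complex of the two partners, in electronic energy with zero-point energy at ωB97M-V/def2-TZVP//B3LYP-D3(BJ)/def2-SVP in the gas phase.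

The enthalpy of activation is the heat that must go in to carry the complex up to the saddle point at constant pressure. On that footing the step shows a barrier that comes to 26.4 kcal/mol above the complex of the two partners, in enthalpy at ωB97M-V/def2-TZVP//B3LYP-D3(BJ)/def2-SVP in the gas phase.

Free energy comes next, and the harmonic treatment brings a barrier that comes to 30.4 kcal/mol above the complex of the two partners, in free energy (harmonic, 1 atm) at ωB97M-V/def2-TZVP//B3LYP-D3(BJ)/def2-SVP in the gas phase. Treating the low modes after Grimme gives a barrier that comes to 29.3 kcal/mol above the complex of the two partners, in free energy (low modes after Grimme, 1 atm) at ωB97M-V/def2-TZVP//B3LYP-D3(BJ)/def2-SVP in the gas phase. With the standard state changed, the harmonic treatment shows a barrier that comes to 30.4 kcal/mol above the complex of the two partners, in free energy (harmonic, 1 M) at ωB97M-V/def2-TZVP//B3LYP-D3(BJ)/def2-SVP in the gas phase. The low-mode treatment on that same standard state shows a barrier that comes to 29.3 kcal/mol above the complex of the two partners, in free energy (low modes after Grimme, 1 M) at ωB97M-V/def2-TZVP//B3LYP-D3(BJ)/def2-SVP in the gas phase.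

Now to where the step leads, the finished ring. The ring closure shows a reaction energy that comes to -18.2 kcal/mol between the minima at the two ends of the path, in electronic energy at B3LYP-D3(BJ)/def2-SVP in the gas phase. The path ends with a reaction energy that comes to -25.3 kcal/mol between the minima at the two ends of the path, in electronic energy at ωB97M-V/def2-TZVP//B3LYP-D3(BJ)/def2-SVP in the gas phase. The blind forecast of -20.0 kcal/mol for the reaction energy in electronic energy between the minima at the two ends of the path at ωB97M-V/def2-TZVP//B3LYP-D3(BJ)/def2-SVP in the gas phase turned out 5.3 kcal/mol too high.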